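Two bonds have to be made in `CO[C:1]([CH:2]=[CH2:5])=[CH2:8].C1CC[C:7](=[S:6])C1>>CO[C:1]1=[CH:2][CH2:5][C:7]2(CCCC2)[S:6][CH2:8]1`: C5-C7 and C8-S6. No bond breaks outright. C7-S6 drops to a single bond. C5-C2 and C1-C8 each drop to a single bond as well. C2-C1 rises to a double bond.

I trace the new ring through the drawn product: C1, C2, C5, C7, S6, C8. That makes six atoms. C5 and C8 are the two ends of the diene, and each takes one atom of the thiocarbonyl group: C5 goes to C7, C8 goes to S6. The methoxy group stays on C1. C7 keeps its five-membered carbon ring and becomes the atom that both rings share.

The step drawn here, read from left to right, is a hetero-Diels-Alder reaction of a diene with a thiocarbonyl compound.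

Now I put down what is open. How high is the barrier to this ring closure? What is the reaction energy? How far does each number differ from one level to the next?

I fix the geometries next. The saddle point and the minima on both sides were optimised at B3LYP-D3(BJ)/def2-SVP. Every other level I use is a single point on those geometries. The setting, unless another is named: electronic energy, B3LYP-D3(BJ)/def2-SVP, the gas phase, with a barrier measured from the separated molecules.

I start from the level of the geometries themselves. The calculation gives this step an 11.5 kcal/mol barrier in electronic energy above the separated molecules at B3LYP-D3(BJ)/def2-SVP in the gas phase. Between the two sides I note a reaction energy that comes to -36.7 kcal/mol in electronic energy between the separate, relaxed molecules of the two sides at B3LYP-D3(BJ)/def2-SVP in the gas phase.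

I change one thing at a time. I keep the functional and swap the basis set. This single point yields a 14.7 kcal/mol barrier in electronic energy above the separated molecules at B3LYP-D3(BJ)/def2-TZVP//B3LYP-D3(BJ)/def2-SVP in the gas phase. For the two sides I write down a reaction energy that comes to -30.6 kcal/mol in electronic energy between the separate, relaxed molecules of the two sides at B3LYP-D3(BJ)/def2-TZVP//B3LYP-D3(BJ)/def2-SVP in the gas phase. Going from B3LYP-D3(BJ)/def2-SVP to B3LYP-D3(BJ)/def2-TZVP//B3LYP-D3(BJ)/def2-SVP, in electronic energy in the gas phase, raises the barrier, counted from the separated molecules, by 3.2 kcal/mol.

Now I turn to the other functional. Here the step comes out with a 14.6 kcal/mol barrier in electronic energy above the separated molecules at M06-2X/6-31G(d)//B3LYP-D3(BJ)/def2-SVP in the gas phase. Across the step I note a reaction energy that comes to -40.8 kcal/mol in electronic energy between the separate, relaxed molecules of the two sides at M06-2X/6-31G(d)//B3LYP-D3(BJ)/def2-SVP in the gas phase. Going from B3LYP-D3(BJ)/def2-SVP to M06-2X/6-31G(d)//B3LYP-D3(BJ)/def2-SVP, in electronic energy in the gas phase, raises the barrier, counted from the separated molecules, by 3.1 kcal/mol.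

I stay with that functional and change the basis set once again. The step now carries a 16.0 kcal/mol barrier in electronic energy above the separated molecules at M06-2X/6-311+G(d,p)//B3LYP-D3(BJ)/def2-SVP in the gas phase. For the two sides I record a reaction energy that comes to -37.6 kcal/mol in electronic energy between the separate, relaxed molecules of the two sides at M06-2X/6-311+G(d,p)//B3LYP-D3(BJ)/def2-SVP in the gas phase. Going from B3LYP-D3(BJ)/def2-SVP to M06-2X/6-311+G(d,p)//B3LYP-D3(BJ)/def2-SVP, in electronic energy in the gas phase, raises the barrier, counted from the separated molecules, by 4.5 kcal/mol.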